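Can you walk me through what happens when these two molecules react, from the starting pair onward?

Gladly, and we begin at the reactant end, with the structures alone. The reaction as drawn is `COC(=O)C[N+:3](=[CH2:9])[O-:8].C1COC([C:5]#[CH:4])O1>>COC(=O)C[N:3]1[CH2:9][CH:4]=[C:5](C2OCCO2)[O:8]1`. As drawn, from left to right, this step is a 1,3-dipolar cycloaddition of a nitrone to an alkyne.

On the left stands `[CH2:9]=[N+:3]([O-:8])CC(=O)OC`. Its nitrogen, N3, has a double bond to the methylene carbon C9, a single bond to the oxygen O8, and a third bond to a methylene group that leads to a methyl ester. The partner is `[CH:4]#[C:5]C1OCCO1`. Its triple bond joins C4, which carries a hydrogen, to C5, and C5 is attached to a carbon of a ring of five atoms that holds two oxygens. That ring and the ester group appear unchanged on the right of the arrow.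

Now read the right-hand side atom by atom. C9 is joined to C4 and O8 is joined to C5, so two bonds form, C9-C4 and O8-C5. A new ring of five atoms closes through N3, C9, C4, C5 and O8. In that ring, C9-N3 drops to a single bond, and C4-C5 is drawn as a double bond. The ester arm stays on N3, and C5 keeps its ring with the two oxygens.

We need two conventions for the numbers to come. For the energies, here the level is B3LYP-D3(BJ)/def2-SVP in the gas phase, energies are told in electronic energy and a barrier is measured from the complex of the two partners, save where something else is named. For the bonds, bond orders are Wiberg bond orders in the IAO basis and charges are IAO charges.

Now keep your eye on the atom pairs C9 with C4 and O8 with C5. Once 3% of the stretch of the path in which the bonds change lies behind, the electronic energy at B3LYP-D3(BJ)/def2-SVP in the gas phase has come to 5.3 kcal/mol above the complex of the two partners; C9-C4 measures 2.68 Å (bond order 0.06), O8-C5 measures 2.49 Å (0.07).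

Where does the transition state lie on this path? The transition state comes at 39% of the stretch of the path in which the bonds change. How high does it stand? The calculation gives a barrier of 12.0 kcal/mol in electronic energy above the complex of the two partners at B3LYP-D3(BJ)/def2-SVP in the gas phase. Beside it stands a barrier of 15.1 kcal/mol in electronic energy above the complex of the two partners at ωB97M-V/def2-TZVP//B3LYP-D3(BJ)/def2-SVP in the gas phase. How far have the two new bonds come at that saddle point? At the transition state the two forming bonds stand, on average, at 29% of their change in bond order; under 40% counts as early and over 60% as late, so it is early; the per cent of the stretch measures something else, the place on the way. Along the path the bonds change in one stage.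

Return now to C9-C4 and O8-C5, the two bonds through which the new ring closes. Once 97% of the stretch of the path in which the bonds change lies behind, the electronic energy at B3LYP-D3(BJ)/def2-SVP in the gas phase has come to 35.2 kcal/mol below the complex of the two partners; C9-C4 measures 1.56 Å (bond order 0.98), O8-C5 measures 1.50 Å (0.94). The path goes on beyond the point at 97% of that stretch: the energy there is still 13.1 kcal/mol above the minimum at the product end of the path. For the whole step, the calculation gives a -48.3 kcal/mol reaction energy in electronic energy between the minima at the two ends of the path at B3LYP-D3(BJ)/def2-SVP in the gas phase.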